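Looking at `CN(C)C1C[N:5]([CH2:2][NH2:7])C1` beside `[NH2+:7]=[CH-:2]` and `CN(C)C1C[NH:5]C1`, the forecaster thought at once of a carbene inserting into a nitrogen-hydrogen bond, taken backwards. It reasoned that such insertions cost almost nothing and release a great deal of energy. The forward step should then be strongly endothermic, with a barrier expected only a little above the reaction energy.

Let us put the drawing on the board for ourselves. In the reactant C2 is a methylene carbon between the ring nitrogen N5 and the amino nitrogen N7, and H2 is one of its hydrogens. In the products the former H2 is on N5, and C2 keeps only N7 and one hydrogen. So N5-H2 forms, C2-H2 breaks and C2-N5 breaks, and the three reacting atoms make a ring of three at the saddle point.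

The forecaster argued that the lone pair of N7 would help by feeding the orbital emptying on C2. It thought that the dimethylamino group across the ring would be a spectator. The tight triangle, it reasoned, should give a poor angle for handing over the hydrogen and should add to the cost. From the endothermic character the forecaster concluded that the saddle point would be late. H2 was expected to be largely bonded to N5, with only a small stretch in that new bond, and the carbon-hydrogen distance was expected well beyond its normal length.

Now we turn to the geometry. For the triangle the calculation gives 1.39 Å for N5-H2 and 1.20 Å for C2-H2 and 2.31 Å for C2-N5 at the transition state. We need a convention for what comes next: by bond order is meant the Wiberg bond order in the IAO basis, by charge the IAO charge, at B3LYP-D3(BJ)/def2-SVP on the data set's geometries. On the hydrogen transfer, N5-H2 stands at 32% of its change in bond order at the transition state, and C2-H2 stands at 33% of its change in bond order. On the carbon-nitrogen cleavage, C2-N5 stands at 50% of its change in bond order. Across the set, on average the three forming and breaking bonds stand at 38% of their change in bond order. For the bond to the amino nitrogen the calculation gives a bond order of 1.46 for C2-N7. On the atoms of the triangle it puts a charge of -0.22 e on C2, a charge of 0.22 e on H2 and a charge of -0.42 e on N5.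

Then the energies, and for these we fix the bookkeeping: barriers are counted from the reactant as the data set optimised it on its own; unless something else is named they are given in electronic energy, in the gas phase, at B3LYP-D3/TZVP. The energies are the RGD1 data set's own, at B3LYP-D3/TZVP; the set assigned the saddle point to this reaction with a trained classifier and reports no path followed from it at a DFT level; bond orders and charges are ours, at B3LYP-D3(BJ)/def2-SVP on the data set's geometries. For the climb the calculation gives a barrier of 66.5 kcal/mol in electronic energy at B3LYP-D3/TZVP in the gas phase (above the reactant as the data set optimised it on its own). For the balance of the two sides it gives a reaction energy of 55.8 kcal/mol in electronic energy at B3LYP-D3/TZVP in the gas phase (between the molecules of the two sides, each as the data set optimised it on its own). For the way back we find a reverse barrier in electronic energy at B3LYP-D3/TZVP in the gas phase (above the separate products, each as the data set optimised it on its own) that comes to 10.7 kcal/mol.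

We go through the items one by one. On the barrier: the blind forecast of 68.0 kcal/mol for the barrier in electronic energy at B3LYP-D3/TZVP in the gas phase (above the reactant as the data set optimised it on its own) came out 1.5 kcal/mol too high, which counts as a hit. On the nitrogen-hydrogen distance: the blind forecast of 1.25 Å for N5-H2 at the transition state came out 0.14 Å too short, which counts as a hit. On the carbon-hydrogen distance: the forecast of 1.40 Å for C2-H2 came out 0.20 Å too long. On the position of the saddle point: the blind forecast that the transition state would be late does not hold: the transition state is early.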